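`O=[C:3]1[CH:6]=[C:9](C(F)F)[C@H:5]1Cl`

Start with what hangs on the ring. C3 carries the carbonyl oxygen, C5 next to it carries a chlorine and one hydrogen, and C9, the other ring neighbour of C5, carries a difluoromethyl group. C6, the remaining ring carbon, carries one hydrogen and links C3 to C9. The reaction as drawn is `O=[C:3]1[CH:6]=[C:9](C(F)F)[C@H:5]1Cl>>O=[C:3]=[CH:6]/[C:9](C(F)F)=[CH:5]/Cl`. As drawn, from left to right, this step is an electrocyclic ring opening of a cyclobutenone to a vinylketene.

The starting molecule is a ring of four carbons with one carbon-carbon double bond in it, between C6 and C9. C5 is a stereocentre, drawn with a defined configuration. The chlorine stands on this saturated ring carbon, which is bonded to the carbonyl carbon C3 on one side and to the alkene carbon C9 on the other. The difluoromethyl group stands on C9, at one end of the ring double bond.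

One bond goes: C3-C5 breaks, the bond between the carbonyl carbon and the carbon that bears chlorine. The ring opens there, and the four carbons now form a chain running C3, C6, C9, C5. The other three changes are changes of bond order. C3-C6 rises to a double bond. C9-C5 rises to a double bond. C6-C9 drops to a single bond. The oxygen, the chlorine, the hydrogens and the difluoromethyl group all stay on the carbons that held them in the ring.

In the open-chain product `O=[C:3]=[CH:6]/[C:9](=[CH:5]/Cl)C(F)F`, C3 bears two double bonds, one to oxygen and one to C6, and C5 is an alkene carbon bearing chlorine and hydrogen at the end of the chain.

Both barriers are electronic energies in the gas phase, counted from the minimum at the reactant end of the path, on geometries from B3LYP-D3(BJ)/def2-SVP. This step's barrier reads 21.3 kcal/mol at B3LYP-D3(BJ)/def2-SVP and 20.3 kcal/mol at B3LYP-D3(BJ)/def2-TZVP, a move by -1.0 kcal/mol. Of its class 95 steps are computed alike: for them that move has a median of -1.4 kcal/mol, and eight of ten lie between -1.9 kcal/mol and -1.1 kcal/mol: this step lies over the upper end of that span. What to allow for on a next step of this class computed alike: 0.5 kcal/mol around the barrier at B3LYP-D3(BJ)/def2-SVP with the class's median added, as in eight of ten or more of these steps. For this step the sum is 19.9 kcal/mol and the barrier at B3LYP-D3(BJ)/def2-TZVP 20.3 kcal/mol: 0.4 kcal/mol apart, within the allowance; the allowance is the longer of the span's two sides, so a step beyond the span's nearer end can still lie within the allowance; without the median added the miss is 1.0 kcal/mol; this step is itself among the 95 steps counted.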